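In `CO[CH:1]=[C:9]=O.BrC=[C:7]=[O:6]>>CO[C@H:1]1[C:9](=O)[O:6]/[C:7]1=C\Br`, the bonds to be made are C1-C7 and C9-O6, and the two bonds that drop to a single bond are C1-C9 and C7-O6. As drawn, from left to right, this step is a [2+2] cycloaddition of two ketenes to a 4-alkylidene beta-lactone (the diketene type).

The left-hand molecule, `CO[CH:1]=[C:9]=O`, is methoxyketene. Its C1 carries a methoxy group and one hydrogen and is double-bonded to C9. C9 has a second double bond, to an oxygen that bears no label. The right-hand molecule, `[O:6]=[C:7]=CBr`, is bromoketene. Its C7 is double-bonded to O6 on one side and, on the other, to an unlabelled carbon that carries the bromine and one hydrogen. Each molecule therefore brings one carbon with two double bonds: C9 in methoxyketene and C7 in bromoketene.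

The new bond C1-C7 joins the methoxy-bearing carbon of methoxyketene to the ketene carbon of bromoketene. The new bond C9-O6 joins the ketene carbon of methoxyketene to the oxygen of bromoketene. The two molecules are then linked at two places, so a ring closes. The product, `CO[C@H:1]1[C:9](=O)[O:6]/[C:7]1=C\Br`, has a four-membered ring made of C1, C7, O6 and C9. C1 is now a drawn stereocentre, with the methoxy group and its hydrogen on the ring. C9 bears the unlabelled oxygen as a carbonyl group beside the ring oxygen O6. C7 bears the bromine-carrying carbon through a double bond outside the ring, and that double bond is drawn with a defined geometry.

B3LYP-D3(BJ)/def2-SVP, gas phase, for energies, geometries and harmonic frequencies alike; in this class two molecules meet at the saddle point, and both barriers count from the separated molecules. Zero-point energy is what a molecule's vibrations keep at absolute zero; a barrier takes in its change from starting point to saddle point. In electronic energy 7.6 kcal/mol, with zero-point energy 8.9 kcal/mol: this reaction's correction comes to +1.3 kcal/mol. In the 272 reactions counted for this class the median correction is +1.3 kcal/mol, four in five from +0.8 kcal/mol to +1.9 kcal/mol. What to try on a further reaction of the class: add 1.3 kcal/mol, allow a margin of 0.6 kcal/mol; at least four cases in five stayed inside that. For this reaction the sum is 8.9 kcal/mol, the computed barrier 8.9 kcal/mol: a gap of 0.0 kcal/mol, inside the margin.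

How often such an estimate holds was counted on some computed cases of the class; for further cases it may hold less often.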